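`C/[N:9]=[CH:2]/[CH:8]=[C:1](/CC#N)[O:5][C:7](C)=O`

A methyl group sits on N9 and an acetyl group, through its carbonyl carbon C7, sits on O5 in the reaction as drawn: `C/[N:9]=[CH:2]/[CH:8]=[C:1](/CC#N)[O:5][C:7](C)=O>>C[N:9](/[CH:2]=[CH:8]\[C:1](CC#N)=[O:5])[C:7](C)=O`. As drawn, from left to right, this step is a 1,5-shift of an acyl group from oxygen to nitrogen.

Read the left side along its chain. N9 carries the methyl group and is double-bonded to C2, so that end of the molecule is an imine. C2 and C8 each bear one hydrogen and are joined by a single bond. C8 is double-bonded to C1. C1 carries O5 and a cyanomethyl group, and the methylene end of that group links C1 to the cyano group. O5 is bonded to C1 and C7, so this end of the molecule is an enol ester. Beyond O5, C7 bears its methyl group and its carbonyl oxygen. The five atoms N9, C2, C8, C1 and O5 make an open chain, and neither molecule as drawn holds a ring.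

One bond forms, N9-C7, and one breaks, O5-C7. Along the chain the drawn double bonds change places. N9-C2 drops to a single bond. C2-C8 rises to a double bond. C8-C1 drops to a single bond. C1-O5 rises to a double bond.

The product is an open-chain amide and ketone. N9 now bears the methyl group, the acetyl group and C2, and C1 is a ketone carbon with O5 as its carbonyl oxygen.

Gas phase, electronic energies, barriers from the reactant at its lowest located minimum; the geometries come from B3LYP-D3(BJ)/def2-SVP. At M06-2X/def2-TZVP this step's barrier is 11.3 kcal/mol, at ωB97M-V/def2-TZVP 10.6 kcal/mol: a move by -0.7 kcal/mol. In its class, 106 steps computed alike, the same change comes to -0.8 kcal/mol in the median and to between -1.8 kcal/mol and -0.5 kcal/mol in eight of ten: this step lies inside that span. A next step of this class computed alike: its barrier at M06-2X/def2-TZVP plus the class's median, give or take 1.0 kcal/mol, is what to expect at ωB97M-V/def2-TZVP: it held in eight of ten or more of these steps. For this step the sum is 10.5 kcal/mol and the barrier at ωB97M-V/def2-TZVP 10.6 kcal/mol: 0.1 kcal/mol apart, within the allowance; with nothing added the two barriers lie 0.7 kcal/mol apart; this step is one of the 106 steps counted.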